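`[H]/[N:6]=[C:1](/[CH:5]=[N:2]\O)[NH:3]N`

Two bonds carry this rearrangement: N3-N2 forms and N3-C1 breaks. In the reactant `[H]/[N:6]=[C:1](/[CH:5]=[N:2]\O)[NH:3]N` the hydrazine nitrogen N3 is attached to C1, the carbon that also bears the imine nitrogen N6 and the neighbouring carbon C5. C5 in turn is doubly bonded to N2, the nitrogen that holds the hydroxyl group. In the product `N[NH:3][N:2](O)[CH:5]=[C:1]=[NH:6]` N3 has left C1 and is attached to N2. The drawn structures show what accompanies this transfer. C5-N2 drops to a single bond, and C1-C5 rises to a double bond, so that C1 in the product stands between two double bonds, one to C5 and one to N6. The migrating group thus passes from one end of the chain C1, C5, N2 to the other end, and at the saddle point the reacting atoms N3, C1, C5 and N2 form a ring of four atoms.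

The saddle point and the minima on both sides of it were optimised at B3LYP-D3(BJ)/def2-SVP in the gas phase; every other level discussed below is a single point on those structures. What remains open is a matter of numbers. How high is the barrier for this step at the level of the geometries? What does each of the other levels give for it, and what for the reaction energy? By how much does each of them differ from the level of the geometries? A convention is needed before any energy is quoted: barriers are counted from the minimum at the reactant end of the path; unless something else is named they are given in electronic energy, in the gas phase, at B3LYP-D3(BJ)/def2-SVP.

As for the height of the step, keeping the structures of the saddle point and of the minima on both sides as B3LYP-D3(BJ)/def2-SVP gave them, the barrier in electronic energy above the minimum at the reactant end of the path in the gas phase is 78.5 kcal/mol at B3LYP-D3(BJ)/def2-SVP, 78.6 kcal/mol at B3LYP/def2-SVP, 82.5 kcal/mol at M06-2X/def2-TZVP and 80.7 kcal/mol at ωB97M-V/def2-TZVP.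

The reaction energies are taken in the same order of levels. For the level of the geometries the calculation yields a reaction energy in electronic energy between the minima at the two ends of the path at B3LYP-D3(BJ)/def2-SVP in the gas phase that comes to 42.5 kcal/mol. With the dispersion term left out there is a reaction energy in electronic energy between the minima at the two ends of the path at B3LYP/def2-SVP//B3LYP-D3(BJ)/def2-SVP in the gas phase that comes to 42.0 kcal/mol. The third level in the series returns a reaction energy in electronic energy between the minima at the two ends of the path at M06-2X/def2-TZVP//B3LYP-D3(BJ)/def2-SVP in the gas phase that comes to 39.9 kcal/mol. For the fourth one finds a reaction energy in electronic energy between the minima at the two ends of the path at ωB97M-V/def2-TZVP//B3LYP-D3(BJ)/def2-SVP in the gas phase that comes to 40.6 kcal/mol.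

The differences in the barrier can now be stated, each against the level of the geometries. On the dispersion term, at B3LYP-D3(BJ)/def2-SVP, in electronic energy, the D3(BJ) dispersion term moves the barrier, counted from the minimum at the reactant end of the path, by 0.1 kcal/mol, which counts as about the same. Set against B3LYP-D3(BJ)/def2-SVP, M06-2X/def2-TZVP//B3LYP-D3(BJ)/def2-SVP raises the barrier, counted from the minimum at the reactant end of the path, by 4.0 kcal/mol, both in electronic energy in the gas phase. Set against B3LYP-D3(BJ)/def2-SVP, ωB97M-V/def2-TZVP//B3LYP-D3(BJ)/def2-SVP raises the barrier, counted from the minimum at the reactant end of the path, by 2.2 kcal/mol, both in electronic energy in the gas phase.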